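Start with what the forecaster had in front of it: the structures and the bonds that change, and nothing more. It saw no energy, no length and no other number from the calculation. You get the same view, so read the reaction as drawn: `c1(-c2ccccc2)c(/[CH:2]=[N:4]/c2ccc(cc2)F)ccs1.C1C[N:3]([C@H]([C:5]([OH:7])=O)C1)[C:1]1CCCC[CH:6]=1>>C1C[C@@H:6]([C@@H:2](c2ccsc2-c2ccccc2)[NH:4]c2ccc(cc2)F)/[C:1](CC1)=[N+:3]1\CCC[C@H]1[C:5]([O-:7])=O`. As drawn, the step is an addition of a proline enamine to an imine.

What can you read off before any calculation? The substrate has a double bond between N4 and C2. N4 bears a fluorophenyl ring, and C2 bears a thiophene ring that carries a phenyl group. The cyclohexanone proline enamine holds a five-membered ring and a six-membered ring. In it a double bond joins C1 to C6, N3 is bonded to C1, and the carboxylic acid holds O7 and H7. Two bonds form, C2-C6 and N4-H7, and one breaks, H7-O7. C1-C6 becomes a single bond, N3-C1 turns into a double bond, and N4-C2 drops to a single bond. The product is drawn with a positive charge on N3 and a negative charge on O7.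

How high should the barrier be? The forecaster judged the imine only moderately electrophilic. It reasoned that the electron-rich thienyl group and its ortho phenyl group should raise the barrier slightly. Separated charge should be poorly stabilised in the gas phase. The forecaster reasoned that protonation would make the imine reactive. It thought the internal acid was well placed to deliver that proton. The forecaster concluded that this delivery should keep the barrier down.

And where should H7 stand at the saddle point? The forecaster reasoned that N4 should be much more basic than the oxygen of the neutral acid. It expected N4 to become more basic still as C6 donates into C2. H7 should therefore sit near the middle of its transfer and slightly closer to N4. The forecaster guessed one length for each of the two bonds to H7.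

Now the calculation. A neural network potential named OrbMol v2 supplied both energies and geometries. The measure is gas-phase electronic energy, from the complex of both partners.

How high is the climb? The computation returns a 16.9 kcal/mol barrier. The blind forecast of 11.0 kcal/mol for the barrier proved 5.9 kcal/mol too low. And the energy of the whole step? Here you have a reaction energy of -2.0 kcal/mol from one end of the path to the other. A single conformer and arrangement of the partners was followed, and a lower one may exist.

Turn to the geometry. GFN2-xTB supplied the Wiberg bond orders. Take the new carbon-carbon bond. You find C2-C6 measuring 2.35 Å at the saddle point, with a C2-C6 bond order of 0.25, and then C2-C6 at 1.58 Å at the path's product end. Look also at a C1-C6 bond order of 1.42 at the saddle point, an N3-C1 bond order of 1.33 and an N4-C2 bond order of 1.37. On the carboxyl carbon there is an O7-C5 bond order of 1.41.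

What about the proton? Begin on the oxygen side, where you find an H7-O7 bond order of 0.10, then H7-O7 at 0.98 Å at the start of the path and H7-O7 at 1.62 Å at the saddle point. The forecast of 1.30 Å for H7-O7 proved 0.32 Å too short. On the nitrogen side you have an N4-H7 bond order of 0.79, then N4-H7 at 1.02 Å at the path's end and N4-H7 at 1.05 Å at the saddle. The forecast of 1.20 Å for N4-H7 lay 0.15 Å too long. The potential approximates ωB97M-V in def2-TZVPD. A fit to DFT on steps of this kind lowered the energy of the saddle point by three tenths of a kcal/mol. Zero-point energy is left out of the electronic energies, and a hydrogen moves in this step.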